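A: Here is the step: `CCC[c:4]1[cH:5]cc[c:3]([O:10][CH2:2][CH:6]=[CH2:1])[cH:9]1>>CCC[C:4]1=[CH:5]C=C[C:3](=[O:10])[C@H:9]1[CH2:1][CH:6]=[CH2:2]`. Two bonds change outright: C9-C1 forms and O10-C2 breaks.

B: What else changes between the two drawings?

A: C3-O10 rises to a double bond and C2-C6 gains double-bond character, while C6-C1 drops to a single bond. Around the ring, C5-C4 rises to a double bond, and C9-C3 and C4-C9 drop to single bonds. The step drawn here, read from left to right, is a Claisen-type [3,3]-sigmatropic rearrangement of an allyl vinyl or allyl aryl ether, sulfide or amine.

B: Where do the structures come from?

A: The saddle point and the minima on both sides were optimised at B3LYP-D3(BJ)/def2-SVP in the gas phase. Every other level here is a single point on those geometries. At the saddle point the reacting atoms form a six-membered ring, in a boat.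

B: How high is the barrier on those structures, and where does the product lie?

A: Energies are given in electronic energy at B3LYP-D3(BJ)/def2-SVP in the gas phase and a barrier is counted from the reactant at its lowest located minimum, unless something else is named. The calculation gives a barrier of 37.1 kcal/mol at B3LYP-D3(BJ)/def2-SVP in the gas phase, in electronic energy, above the reactant at its lowest located minimum. The step carries a reaction energy of 10.2 kcal/mol at B3LYP-D3(BJ)/def2-SVP in the gas phase, in electronic energy, between the reactant and the product, each at its lowest located minimum.

B: What happens to those numbers when the dispersion term comes out, at B3LYP/def2-SVP?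

A: That single point comes to a barrier of 41.4 kcal/mol at B3LYP/def2-SVP//B3LYP-D3(BJ)/def2-SVP in the gas phase, in electronic energy, above the reactant at its lowest located minimum. Beside it stands a reaction energy of 13.3 kcal/mol at B3LYP/def2-SVP//B3LYP-D3(BJ)/def2-SVP in the gas phase, in electronic energy, between the reactant and the product, each at its lowest located minimum. At B3LYP-D3(BJ)/def2-SVP, in electronic energy, the D3(BJ) dispersion term lowers the barrier, counted from the reactant at its lowest located minimum, by 4.3 kcal/mol.

B: Now another functional on the same basis set: what does PBE0-D3(BJ)/def2-SVP give?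

A: Here the computed step has a barrier of 40.9 kcal/mol at PBE0-D3(BJ)/def2-SVP//B3LYP-D3(BJ)/def2-SVP in the gas phase, in electronic energy, above the reactant at its lowest located minimum. Its companion is a reaction energy of 10.0 kcal/mol at PBE0-D3(BJ)/def2-SVP//B3LYP-D3(BJ)/def2-SVP in the gas phase, in electronic energy, between the reactant and the product, each at its lowest located minimum. From B3LYP-D3(BJ)/def2-SVP to PBE0-D3(BJ)/def2-SVP//B3LYP-D3(BJ)/def2-SVP the barrier, counted from the reactant at its lowest located minimum, rises by 3.8 kcal/mol; both barriers are in electronic energy in the gas phase.

B: And the same functional on the next basis set, PBE0-D3(BJ)/def2-TZVP?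

A: On the same structures we find a barrier of 39.2 kcal/mol at PBE0-D3(BJ)/def2-TZVP//B3LYP-D3(BJ)/def2-SVP in the gas phase, in electronic energy, above the reactant at its lowest located minimum. With it comes a reaction energy of 9.7 kcal/mol at PBE0-D3(BJ)/def2-TZVP//B3LYP-D3(BJ)/def2-SVP in the gas phase, in electronic energy, between the reactant and the product, each at its lowest located minimum. From B3LYP-D3(BJ)/def2-SVP to PBE0-D3(BJ)/def2-TZVP//B3LYP-D3(BJ)/def2-SVP the barrier, counted from the reactant at its lowest located minimum, rises by 2.1 kcal/mol; both barriers are in electronic energy in the gas phase.

B: Two functionals remain on that basis set. What about M06-2X/def2-TZVP?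

A: The single point there yields a barrier of 45.8 kcal/mol at M06-2X/def2-TZVP//B3LYP-D3(BJ)/def2-SVP in the gas phase, in electronic energy, above the reactant at its lowest located minimum. The product side reads as a reaction energy of 12.6 kcal/mol at M06-2X/def2-TZVP//B3LYP-D3(BJ)/def2-SVP in the gas phase, in electronic energy, between the reactant and the product, each at its lowest located minimum. From B3LYP-D3(BJ)/def2-SVP to M06-2X/def2-TZVP//B3LYP-D3(BJ)/def2-SVP the barrier, counted from the reactant at its lowest located minimum, rises by 8.7 kcal/mol; both barriers are in electronic energy in the gas phase.

B: And ωB97M-V/def2-TZVP?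

A: The last single point yields a barrier of 44.1 kcal/mol at ωB97M-V/def2-TZVP//B3LYP-D3(BJ)/def2-SVP in the gas phase, in electronic energy, above the reactant at its lowest located minimum. For the product it gives a reaction energy of 9.3 kcal/mol at ωB97M-V/def2-TZVP//B3LYP-D3(BJ)/def2-SVP in the gas phase, in electronic energy, between the reactant and the product, each at its lowest located minimum. From B3LYP-D3(BJ)/def2-SVP to ωB97M-V/def2-TZVP//B3LYP-D3(BJ)/def2-SVP the barrier, counted from the reactant at its lowest located minimum, rises by 7.0 kcal/mol; both barriers are in electronic energy in the gas phase.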